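Look first at the groups on the reacting atoms in this step: `CO[C:3]([CH:1]=[CH2:2])=[CH2:9].N#C[C:6]#[C:5]C#N>>CO[C:3]1=[CH:1][CH2:2][C:6](C#N)=[C:5](C#N)[CH2:9]1`. As drawn, from left to right, this step is a Diels-Alder reaction with an alkyne as the dienophile.

What are you looking at on the left? `[CH2:2]=[CH:1][C:3](=[CH2:9])OC` is a chain of four carbons, C2, C1, C3 and C9, with double bonds at C2-C1 and C3-C9. C2 and C9 are its two methylene ends, C1 carries one hydrogen, and C3 carries a methoxy group, so that group stands right next to the end at C9. And the partner? `N#C[C:6]#[C:5]C#N` has its triple bond at C6-C5, with a cyano group on C6 and another on C5. On the right stands `CO[C:3]1=[CH:1][CH2:2][C:6](C#N)=[C:5](C#N)[CH2:9]1`, a single molecule built on a ring of six carbons, in the order C3, C1, C2, C6, C5, C9.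

Which bonds are new? C2-C6 forms and C9-C5 forms, and each joins a methylene end to a carbon bearing a cyano group. Which are gone? No link between two atoms is lost outright; the changes lie in the bond orders as drawn. C2-C1 drops to a single bond, C3-C9 drops to a single bond, and C1-C3 rises to a double bond. C6-C5, triple on the left, is drawn double on the right.

All energies are electronic energies in the gas phase; the two levels differ in how the energy is computed, not in the structures: the geometries are those of B3LYP-D3(BJ)/def2-SVP; a reaction energy is the difference between the separate, relaxed molecules of the two sides. This step's reaction energy is -60.4 kcal/mol at B3LYP/def2-SVP and -67.9 kcal/mol at B3LYP-D3(BJ)/def2-SVP: a shift of -7.5 kcal/mol. For this class (121 counted steps), the median shift is -8.6 kcal/mol, with eight of ten between -10.8 kcal/mol and -6.9 kcal/mol; among those counted, this step lies inside that span. On a further step of the class, the estimate of the reaction energy at B3LYP-D3(BJ)/def2-SVP is the value at B3LYP/def2-SVP less 8.6 kcal/mol, usually to within 2.2 kcal/mol, that span's farthest reach from its median; it is the shift's spread that the margin measures: how near either level comes to the true value is another matter. Applied to this step, the rule turns -60.4 kcal/mol into -69.0 kcal/mol (less 8.6 kcal/mol), against -67.9 kcal/mol at B3LYP-D3(BJ)/def2-SVP, 1.1 kcal/mol away, inside the margin.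

How often such an estimate holds was counted on some computed cases of the class; for further cases it may hold less often.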